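In `CC(C)C[C:7]1([Se@:8](C)=[O:9])CC[CH2:3]1>>CC(C)C[C:7]1=[CH:3]CC1.C[Se:8][OH:9]`, three bonds are drawn as changing outright: H3-O9 forms, while H3-C3 and C7-Se8 break. C3-C7 rises to a double bond, and Se8-O9 drops to a single bond.

What do the structures show around those bonds? C7 and C3 are neighbours in a four-membered ring, and that ring is still there on the product side. C7 carries the selenium atom and a branched alkyl chain, and it keeps the chain. Se8 carries a methyl group and O9, and it keeps both. H3 starts on C3 and ends on O9, so the second product has selenium, oxygen and hydrogen in a row.

As drawn, from left to right, this step is a selenoxide syn elimination.

Where do the structures behind the energies come from? The saddle point and the minima on both sides were optimised at B3LYP-D3(BJ)/def2-SVP. Every other level in this account is a single point on those structures.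

How high is the saddle point at the level of its own optimisation, and what separates the two sides? Unless something else is named, barriers are counted from the reactant at its lowest located minimum and given in electronic energy, in the gas phase, at B3LYP-D3(BJ)/def2-SVP. The step has a barrier that comes to 20.0 kcal/mol in electronic energy above the reactant at its lowest located minimum at B3LYP-D3(BJ)/def2-SVP in the gas phase. Its two sides are separated by a 6.2 kcal/mol reaction energy in electronic energy between the separate, relaxed molecules of the two sides at B3LYP-D3(BJ)/def2-SVP in the gas phase.

What happens when the functional stays and the basis set is exchanged? The single points on those structures yield a barrier that comes to 22.9 kcal/mol in electronic energy above the reactant at its lowest located minimum at B3LYP-D3(BJ)/6-31G(d)//B3LYP-D3(BJ)/def2-SVP in the gas phase. For the two sides they yield an 8.8 kcal/mol reaction energy in electronic energy between the separate, relaxed molecules of the two sides at B3LYP-D3(BJ)/6-31G(d)//B3LYP-D3(BJ)/def2-SVP in the gas phase. Going from B3LYP-D3(BJ)/def2-SVP to B3LYP-D3(BJ)/6-31G(d)//B3LYP-D3(BJ)/def2-SVP, in electronic energy in the gas phase, raises the barrier, counted from the reactant at its lowest located minimum, by 2.9 kcal/mol.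

One level remains, with another functional and another basis set. What does it make of the same saddle point and the same minima? Its single points yield a barrier that comes to 29.8 kcal/mol in electronic energy above the reactant at its lowest located minimum at ωB97X-D/def2-TZVP//B3LYP-D3(BJ)/def2-SVP in the gas phase. The two sides are then separated by a 6.5 kcal/mol reaction energy in electronic energy between the separate, relaxed molecules of the two sides at ωB97X-D/def2-TZVP//B3LYP-D3(BJ)/def2-SVP in the gas phase. Going from B3LYP-D3(BJ)/def2-SVP to ωB97X-D/def2-TZVP//B3LYP-D3(BJ)/def2-SVP, in electronic energy in the gas phase, raises the barrier, counted from the reactant at its lowest located minimum, by 9.8 kcal/mol.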